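Let us start with what is on the board. The reactant is `COC(=O)O[C:7](/[CH:2]=[CH:3]\[CH:8]=[CH2:6])=[CH2:5]`, an open chain of six carbons carrying three double bonds in a row. C5 and C6 are the two methylene ends. C7, the neighbour of C5, carries the oxygen of a methyl carbonate group, and that is the only substituent on the chain. C2 and C3 share the middle double bond, and as drawn their two arms lie on the same side of it. The product is `COC(=O)O[C:7]1=[CH:2][CH:3]=[CH:8][CH2:6][CH2:5]1`, a six-membered ring that still has the carbonate oxygen on C7.

Now the bonds. C6-C5 forms, and nothing breaks. C7-C5 drops to a single bond, C6-C8 drops to a single bond and C3-C2 drops to a single bond. C2-C7 rises to a double bond and C8-C3 rises to a double bond.

What would one say from the drawing alone? The forecaster reasoned that this is a thermal ring closure of a triene with six electrons moving around the ring at once. It reasoned that the carbonate group sits on an inner carbon and not on an end, so its effect on the barrier should be slight against the unsubstituted triene. From that it guessed its barrier. The forecaster pictured a saddle point with the new bond still long and the alternation of the chain about midway inverted, so it expected a central transition state. The forecaster thought that everything passes through one saddle, so the path should run as one continuous stage.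

Now we walk the path, and we need two conventions. On energies: unless something else is named, an energy here is an electronic energy at B3LYP-D3(BJ)/def2-SVP in the gas phase, and a barrier is counted from the minimum at the reactant end of the path. On bonding: by bond order is meant the Wiberg bond order in the IAO basis, by charge the IAO charge.

We watch the two methylene ends, C5 and C6, near the reactant end of the stretch. 4% into the stretch of the path in which the bonds change, the electronic energy at B3LYP-D3(BJ)/def2-SVP in the gas phase stands at 8.7 kcal/mol above the minimum at the reactant end of the path; C6-C5 is 2.81 Å long (bond order 0.07).

The next question is where the top lies. In the calculation, the transition state comes at 48% of the stretch of the path in which the bonds change. The climb to it comes out as a barrier of 19.0 kcal/mol in electronic energy above the minimum at the reactant end of the path at B3LYP-D3(BJ)/def2-SVP in the gas phase. A single point on the same geometry gives a barrier of 22.1 kcal/mol in electronic energy above the minimum at the reactant end of the path at ωB97M-V/def2-TZVP//B3LYP-D3(BJ)/def2-SVP in the gas phase. On the height, the blind forecast of 28.0 kcal/mol for the barrier in electronic energy above the minimum at the reactant end of the path at B3LYP-D3(BJ)/def2-SVP in the gas phase came out 9.0 kcal/mol too high.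

How far have the bonds come at that top? The blind forecast that the transition state would be central does not hold: judged by how far the bond changes have come, the transition state is early.

We go on to the product end and look again at the same pair of atoms. 99% into the stretch of the path in which the bonds change, the electronic energy at B3LYP-D3(BJ)/def2-SVP in the gas phase stands at 9.4 kcal/mol below the minimum at the reactant end of the path; C6-C5 is 1.67 Å long (bond order 0.95).

What remains is the shape of the whole walk: the blind forecast that the path would run in one stage holds: along the path the bonds change in one stage.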